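Question: how high is the barrier for ring closure between `[CH:3]#[N+:6][CH2-:7]` and `CO/[CH:9]=[CH:2]/C=O`, and how long are the two forming bonds at the saddle point?

The forecaster thought at once of a three-atom unit meeting a two-atom unit to close a five-membered ring. It reasoned that the three-atom unit should be a strongly nucleophilic species with high-lying electrons. The forecaster judged the alkene bearing the aldehyde group to be an electron-poor counterpart, so that the barrier should come out on the low side. It argued, probably mistakenly, that the methylene carbon would be the most nucleophilic site of the three-atom unit; in a simple nitrile ylide that site is usually the nitrile carbon, here C3. The forecaster pictured the positive end of the alkene at the carbon remote from the aldehyde group. To the forecaster, given its choice of nucleophilic site, the pairing of ends drawn here ran somewhat against that polarization, so it expected the barrier to be pushed up a little from where it would otherwise lie. The forecaster assumed that the s-trans shape would add almost nothing to the cost. It expected an early saddle point with both forming bonds still long. The forecaster reasoned that the bond carried by the methylene carbon should be the shorter of the two.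

Now the structures and the calculation. For the names, partner A is `[CH:3]#[N+:6][CH2-:7]`, which bears C3, N6 and C7, and partner B is `CO/[CH:9]=[CH:2]/C=O`, which bears C2 and C9. As drawn, C3-C9 forms and C7-C2 forms, and the product `CO[C@H:9]1[CH:3]=[N:6][CH2:7][C@@H:2]1C=O` holds a five-membered ring. The methoxy group stands on C9 and the aldehyde group on C2.

Geometry comes before energy. The optimised saddle point has C3-C9 at 2.21 Å at the transition state. On this distance, the forecast of 2.38 Å for C3-C9 was 0.17 Å too long. The second contact of the same structure shows C7-C2 at 2.56 Å. The forecast of 2.24 Å for C7-C2 was 0.32 Å too short. At the other end, the ring bonds settle with C3-C9 at 1.53 Å at the product end of the path and C7-C2 at 1.56 Å.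

How far have the bonds come at the saddle point? A convention is needed here: charges are IAO charges and bond orders are Wiberg bond orders in the IAO basis, at B3LYP-D3(BJ)/def2-SVP. In the calculation, C3-C9 stands at 35% of its change in bond order at the transition state, and C7-C2 stands at 21% of its change in bond order. Averaged, the two forming bonds have made 28% of their change in bond order on average. As to where the saddle point lies on the path, the blind forecast that the transition state would be early holds: this is an early transition state. Charge has also moved between the molecules: partner A has given up 0.17 e of charge at the transition state.

The energies remain, and their convention is this: energies are given in electronic energy at ωB97M-V/def2-TZVP//B3LYP-D3(BJ)/def2-SVP in the gas phase, unless something else is named, and a barrier is counted from the complex of the two partners. The ring closure comes with a reaction energy in electronic energy between the minima at the two ends of the path at ωB97M-V/def2-TZVP//B3LYP-D3(BJ)/def2-SVP in the gas phase that comes to -57.1 kcal/mol. The climb to the saddle point is a barrier of 13.9 kcal/mol in electronic energy above the complex of the two partners at ωB97M-V/def2-TZVP//B3LYP-D3(BJ)/def2-SVP in the gas phase. Concerning that height, the blind forecast of 12.0 kcal/mol for the barrier in electronic energy above the complex of the two partners at ωB97M-V/def2-TZVP//B3LYP-D3(BJ)/def2-SVP in the gas phase was 1.9 kcal/mol too low, which counts as a hit.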